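The bonds that have to be made in `C1C[C:6](=[CH2:3])[C:1]1=[CH2:5].CC[C:8](C)=[S:7]>>CC[C@@:8]1(C)[CH2:5][C:1]2=[C:6](CC2)[CH2:3][S:7]1` are C5-C8 and C3-S7, and none has to be broken outright. The step drawn here, read from left to right, is a hetero-Diels-Alder reaction of a diene with a thiocarbonyl compound. The diene `[CH2:5]=[C:1]1CC[C:6]1=[CH2:3]` is a cyclobutane ring with a methylene group on each of two neighbouring ring carbons: C5 is the methylene carbon on C1, C3 is the methylene carbon on C6, and C1-C6 is the ring bond between those two ring carbons. The thiocarbonyl compound `CC[C:8](C)=[S:7]` has its carbon-sulfur double bond between C8 and S7, and C8 bears a methyl group and an ethyl group. C5-C1, C6-C3 and C8-S7 each drop to a single bond, and C1-C6 rises to a double bond. The product `CC[C@@:8]1(C)[CH2:5][C:1]2=[C:6](CC2)[CH2:3][S:7]1` has a new six-membered ring of C8, C5, C1, C6, C3 and S7, fused along C1-C6 to a four-membered ring that is now a cyclobutene. C8 is a stereocentre bearing the methyl group, the ethyl group, C5 and S7. Gas phase, electronic energies, barriers from the separated molecules; the geometries come from B3LYP-D3(BJ)/def2-SVP. This step's barrier reads 6.2 kcal/mol at B3LYP-D3(BJ)/def2-SVP and 13.1 kcal/mol at ωB97M-V/def2-TZVP, a move by +6.9 kcal/mol. In its class 148 steps are computed alike, median move +6.1 kcal/mol; eight of ten of those steps lie between +3.9 kcal/mol and +7.2 kcal/mol: this step lies inside that span. For a next step of this class computed alike, add the class's median to its barrier at B3LYP-D3(BJ)/def2-SVP and allow 2.2 kcal/mol either way for the barrier at ωB97M-V/def2-TZVP: in eight of ten cases or more a counted step stayed within the allowance. This step's own barriers, 6.2 kcal/mol at B3LYP-D3(BJ)/def2-SVP and 13.1 kcal/mol at ωB97M-V/def2-TZVP, differ by 6.9 kcal/mol; adding the median gives 12.3 kcal/mol and leaves 0.8 kcal/mol: within the allowance. This step belongs to the 148 steps counted.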